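The forecaster's first thought, as I retell it to myself, was that the hydroxyl oxygen would hop across three carbons. Let me check that against the drawing before I go on. I start from `C=[C:2]([OH:1])/[C:5](C)=[CH:6]\C`. O1 is bonded to C2. C2 carries a terminal methylene end and is joined to C5. C5 bears a methyl group and is double-bonded to C6. C6 bears a methyl group and a hydrogen. The product is `C=[C:2]=[C:5](C)[C@H:6](C)[OH:1]`. There O1 is bonded to C6. So C2-O1 breaks and C6-O1 forms. C5-C6 drops to a single bond. C2-C5 rises to a double bond. No hydrogen changes its place. The reacting atoms O1, C2, C5 and C6 close a ring of four atoms at the transition state. Good. The bookkeeping is settled.

Now the forecast, step by step. The forecaster reasoned that the oxygen would bridge both carbon ends at once. It reasoned that the oxygen lone pair and the allylic pi system should overlap poorly in such a bridge. The barrier was therefore expected to stand above the cost of an ordinary six-electron pericyclic process. The forecaster thought that the methyl groups would help by supporting positive character on the carbon frame. It expected the product to lie above the conjugated starting dienol, and it thought that this would push the saddle point toward the product side. The forecaster pictured a stretched, nearly symmetric bridge, with the forming bond expected to be as long as the breaking one or slightly longer. Since the two oxygen distances should be close to equal, the forecaster concluded that the transition state would be central.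

That is the forecast. I move to the calculation and take one thing at a time.

Geometry comes before anything else. I ask where O1 stands at the start. The optimised reactant has a C2-O1 distance of 1.37 Å at the reactant end of the path. At the saddle point the same contact appears as a C2-O1 distance of 1.70 Å at the transition state. On this breaking bond: the forecast of 2.02 Å for C2-O1 came out 0.32 Å too long.

Next the other arm of the bridge. The saddle point shows a C6-O1 distance of 1.80 Å. The forecast of 2.08 Å for C6-O1 came out 0.28 Å too long. For reference, the finished bond is a C6-O1 distance of 1.41 Å at the product end of the path.

I want to know that this is a true saddle point. It has a single imaginary frequency of 777i cm-1. In that motion, of the stretching of the two forming and breaking bonds in the imaginary mode, C6-O1 makes up 57%. As for the course of the path, the path runs in one stage.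

Now the bonding itself. I need a convention before I quote anything: charges are IAO charges and bond orders are Wiberg bond orders in the IAO basis, at B3LYP-D3(BJ)/def2-SVP. The two arms of the bridge carry a bond order of 0.57 for C6-O1 at the transition state and a bond order of 0.61 for C2-O1. The carbon frame shows a bond order of 1.18 for C5-C6 and a bond order of 1.44 for C2-C5. How far has each arm come? C6-O1 has made 57% of its change in bond order. C2-O1 has made 42% of its change in bond order. The calculation also assigns a synchronicity of 0.85 at the transition state. Averaged over both, the two forming and breaking bonds have made 50% of their change in bond order on average at the transition state. Where the saddle point lies along the path is my next question, and here the blind forecast that the transition state would be central holds: the saddle point is central.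

Energies are left. I fix the convention once: unless something else is named, an energy here is an electronic energy at ωB97M-V/def2-TZVP on geometries from B3LYP-D3(BJ)/def2-SVP in the gas phase, and a barrier is counted from the minimum at the reactant end of the path. I take the two ends of the path, which are separated by a 13.8 kcal/mol reaction energy in electronic energy between the minima at the two ends of the path at ωB97M-V/def2-TZVP//B3LYP-D3(BJ)/def2-SVP in the gas phase. Then the climb itself. The four-atom ring costs a barrier in electronic energy above the minimum at the reactant end of the path at ωB97M-V/def2-TZVP//B3LYP-D3(BJ)/def2-SVP in the gas phase that comes to 81.7 kcal/mol. Concerning that height, the blind forecast of 50.0 kcal/mol for the barrier in electronic energy above the minimum at the reactant end of the path at ωB97M-V/def2-TZVP//B3LYP-D3(BJ)/def2-SVP in the gas phase came out 31.7 kcal/mol too low.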